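Question: how far along its path does the saddle point of this step lie, and where does that place the step among the others of its class?

The reaction as drawn is `FC(F)(F)[C:7]#[N+:4][S-:3].C[C:5]1=[CH:9]CCCC1=O>>C[C@@:5]12C(=O)CCC[C@@H:9]1[S:3][N:4]=[C:7]2C(F)(F)F`.

The step drawn here, read from left to right, is a 1,3-dipolar cycloaddition of a nitrile sulfide to an alkene.

At the reactant end of the path, before any bond has started to change, two separate molecules are present. The first, `FC(F)(F)[C:7]#[N+:4][S-:3]`, is the nitrile sulfide. Its C7 carries a trifluoromethyl group and is joined by a triple bond to N4. N4 bears a formal positive charge and is bonded to S3, which bears a formal negative charge. The second, `C[C:5]1=[CH:9]CCCC1=O`, is the alkene, a six-membered ring that also holds a ketone group. Its double bond joins C5 and C9. C5 carries a methyl group and is bonded directly to the ketone carbon. C9 carries one hydrogen and is bonded to a ring methylene group.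

Along the path, two bonds form, each joining one end of the nitrile sulfide to one end of the alkene double bond. C7-C5 forms at the carbon end of the nitrile sulfide: the new bond ties the carbon bearing the trifluoromethyl group to the carbon bearing the methyl group. S3-C9 forms at the sulfur end: the new bond ties the sulfur to the ring carbon bearing the hydrogen. No bond breaks. C7-N4 drops to a double bond, and C5-C9 drops to a single bond. The sulfur-nitrogen bond is drawn single on both sides, and the ketone group and the methyl group are drawn unchanged. The formal charges are gone from the drawn product.

The product, `C[C@@:5]12C(=O)CCC[C@@H:9]1[S:3][N:4]=[C:7]2C(F)(F)F`, keeps the six-membered ring and has a five-membered ring fused to it, with sulfur and nitrogen among its members. In this product C5 has four carbon neighbours: the methyl carbon, the ketone carbon, C7 and C9. C9 is bonded to S3, C5, a ring methylene carbon and its hydrogen. C7 still carries the trifluoromethyl group.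

At B3LYP-D3(BJ)/def2-SVP in the gas phase: electronic energies, counted from the complex of the two partners; a bond's progress is the share made of its change in Wiberg bond order between the path's two ends.

The barrier comes to 8.3 kcal/mol, the reaction energy to -38.1 kcal/mol.

The saddle point in numbers: C7-C5 2.31 Å (bond order 0.24) and S3-C9 2.74 Å (bond order 0.26).

25%: so far, on the mean, the two forming bonds have come at the saddle point; over 410 steps of the class, computed alike, the median is 27%, and the middle eight tenths run from 22% to 32%: this step lies inside that span.

Cut in two at their median reaction energy, -33.6 kcal/mol, these steps part so: the more downhill half has its saddle points at a median of 26%, the other half at 29%: in this class the bonds have come less far at the saddle points of the more downhill steps; this step is of the more downhill half.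

Three classes computed alike, in the order of their median reaction energies, each with that median and with the median of how far the bonds have come at its saddle points: this step's own class, 410 steps: -33.6 kcal/mol, 27%; 54 steps of the kind a ring closure of an alpha-diazoimine to a 1,2,3-triazole: -22.4 kcal/mol, 20%; 90 steps of the kind a retro-Diels-Alder loss of an alkyne from a 7-oxanorbornadiene to a furan: +11.2 kcal/mol, 60%.

On a next step of this step's class allow for 5 points to either side of the class's median: eight of ten or more of its steps lie within that; less far the more downhill that next step is. B3LYP-D3(BJ)/def2-SVP puts this step's reaction energy too high: on the same geometries ωB97M-V/def2-TZVP gives -49.5 kcal/mol. At ωB97M-V/def2-TZVP the median reaction energy for this step's class would be about -44 kcal/mol in place of -33.6 kcal/mol.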